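Read the groups off the drawing: `Brc1ccc([CH2:4][OH:9])cc1.C[CH:8]=[O:1]>>Brc1ccc([CH:4]=[O:9])cc1.C[CH2:8][OH:1]`. The step drawn here, read from left to right, is an uncatalysed transfer of two hydrogens from an alcohol to a carbonyl group. What sits at the reacting atoms? On the left you have para-bromobenzyl alcohol. Its C4 is joined to the aromatic ring, which has bromine at the para position, and it carries O9, H4 and one further hydrogen. O9 bears H9. The partner is acetaldehyde. Its C8 carries a methyl group and one hydrogen, and it is doubly bonded to O1, which bears no hydrogen. Which bonds change? At the carbons, H4-C4 breaks and H4-C8 forms. At the oxygens, O9-H9 breaks and H9-O1 forms. C4-O9 rises to a double bond, and C8-O1 drops to a single bond. What is new on the right? C4 now belongs to the carbonyl group of para-bromobenzaldehyde, while O1 is the hydroxyl oxygen of ethanol, and C8 has become a methylene carbon. Both barriers count from the separated molecules, at B3LYP-D3(BJ)/def2-SVP in the gas phase, with geometries and harmonic frequencies of that level; in this class two molecules meet at the saddle point. A barrier with zero-point energy is the electronic barrier plus the change in the energy that vibrations retain at absolute zero. The electronic barrier of this step, 17.4 kcal/mol, becomes 14.9 kcal/mol with zero-point energy: the correction amounts to -2.5 kcal/mol. Counted over 131 of the class's steps, the correction has a median of -2.4 kcal/mol; the middle four fifths reach from -2.9 kcal/mol to -2.0 kcal/mol; the step told here lies inside that range. The rule to carry over: electronic barrier less 2.4 kcal/mol gives the barrier with zero-point energy, within 0.5 kcal/mol for at least four in five counted steps. Checked on this step itself: 15.0 kcal/mol from the rule, 14.9 kcal/mol from the calculation, a distance of 0.1 kcal/mol, inside the margin. B3LYP-D3(BJ)/def2-SVP puts this step's electronic barrier too low: on the same geometries ωB97M-V/def2-TZVP gives 26.7 kcal/mol.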